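Bonds to account for in `CC(=O)O[C:4]1=[C:3](C)[C:9](=[O:10])[C:6](=[O:5])[O:8]1>>CC(=O)O[C:4]([C:3](C)=[C:9]=[O:10])=[O:8].[C-:6]#[O+:5]`: O8-C6 breaks and C6-C9 breaks, and no new bond between separate atoms is drawn anywhere, so everything else is a change of order along the existing skeleton. O8-C4 rises to a double bond, C9-C3 rises to a double bond, C3-C4 drops to a single bond, and C6-O5 rises to a triple bond. As drawn, from left to right, this step is a loss of carbon monoxide from a furan-2,3-dione to an alpha-oxoketene.

Notes on the reactant, `CC(=O)O[C:4]1=[C:3](C)[C:9](=[O:10])[C:6](=[O:5])[O:8]1`. The ring has five atoms: C4, C3, C9, C6 and O8, in that order, with O8 bonded to both C6 and C4. The ring holds two carbonyl groups side by side: C9 carries O10, C6 carries O5, and C9 and C6 are bonded to each other. The one carbon-carbon double bond of the ring is C3-C4. Substituents next: C4 bears the acetoxy group through its ester oxygen, so C4 has two oxygens on it, that one and ring atom O8. C3 bears the methyl group and sits between C4 and C9. C6 bears no substituent at all; its neighbours are O5, O8 and C9.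

Both breaking bonds end at C6, so C6 departs with O5 as one small molecule and the ring is gone. That small molecule is carbon monoxide, `[C-:6]#[O+:5]`, drawn with the formal minus charge on C6 and the formal plus charge on O5. What stays behind is the open chain `CC(=O)O[C:4](=[O:8])[C:3](C)=[C:9]=[O:10]`. Reading along it: the acetoxy group is still on C4, and C4 now is a carbonyl carbon with O8 as its carbonyl oxygen, so the acetyl group and this new carbonyl share one oxygen, as in a mixed anhydride. C3 still bears the methyl group and now sits between that carbonyl carbon and the ketene unit, in which C3, C9 and O10 run in a line of cumulated double bonds as drawn. The acetoxy group and the methyl group keep all their own bonds in this step. One molecule goes in and two come out.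

How far a bond has come means the share that it has made of its change in Wiberg bond order between the path's two ends; energies are electronic, at B3LYP-D3(BJ)/def2-SVP, in the gas phase, counted from the minimum at the reactant end of the path. This step's barrier is 22.8 kcal/mol and its reaction energy +11.7 kcal/mol. At the saddle point O8-C6 measures 2.14 Å (bond order 0.20) and C6-C9 measures 2.00 Å (bond order 0.41). 66%: so far, on the mean, the two breaking bonds have come at the saddle point; over 158 steps of the class, computed alike, the median is 69%, and the middle eight tenths run from 65% to 74%: this step lies at the lower edge of that span, within a point of its end. Cut in two at their median reaction energy, +18.8 kcal/mol, these steps part so: the less uphill half has its saddle points at a median of 67%, the other half at 72%: in this class the bonds have come less far at the saddle points of the less uphill steps; this step is of the less uphill half. Three classes, computed alike and ordered by their median reaction energies, each with that median and, behind it, the median of how far the bonds have come at its saddle points: 3,848 steps of the kind a Diels-Alder reaction: -34.9 kcal/mol, 35%; 37 steps of the kind a transfer of two hydrogens from formic acid to an imine, drawn as one step: -17.3 kcal/mol, 50%; this step's own class, 158 steps: +18.8 kcal/mol, 69%. In 78 of every 100 steps of this step's class the bond that stands in O8-C6's place is further along at the saddle point than the one in C6-C9's, in 0 the other way round; in 22 the two are level or no call can be made; in this step O8-C6 is the further along. In this step's class the bonds have come within 5 points of the class's median in eight of ten or more of the steps: so much to allow for on a next step of the class; less far the less uphill that next step is.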